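`N#C[C:1]#[N+:5][O-:3].CCS(=O)(=O)[C:8]#[N:9]`

Trust the drawing and nothing else to begin with. One molecule holds a chain of atoms: a cyano group sits on C1, C1 is triply bonded to N5, and N5 is bonded to O3. N5 bears the positive formal charge and O3 the negative one. In the other molecule an ethylsulfonyl group sits on C8, and C8 is triply bonded to N9. The step as drawn is `N#C[C:1]#[N+:5][O-:3].CCS(=O)(=O)[C:8]#[N:9]>>CCS(=O)(=O)[c:8]1[o:3][n:5][c:1](C#N)[n:9]1`. As drawn, from left to right, this step is a 1,3-dipolar cycloaddition of a nitrile oxide to a cyano group.

What must change can be read off as well. Two bonds form, C1-N9 and O3-C8, and a ring of five atoms closes: C8, O3, N5, C1 and N9. The cyano group on C1 and the ethylsulfonyl group on C8 remain on that ring. C1-N5 and N9-C8 are drawn triple on the left and as ring bonds on the right. A drawing stops at connectivity; for the rest there is the calculation. Unless something else is named, an energy here is an electronic energy at B3LYP-D3(BJ)/def2-SVP in the gas phase and a barrier is counted from the complex of the two partners. The bond orders are of Wiberg's kind, in the IAO basis and the charges are IAO charges.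

Now the two pairs that must meet, C1 with N9 and O3 with C8. How long are C1-N9 and O3-C8 on the way up? 25% into the stretch of the path in which the bonds change, the electronic energy at B3LYP-D3(BJ)/def2-SVP in the gas phase stands at 16.5 kcal/mol above the complex of the two partners; C1-N9 is 2.06 Å long (bond order 0.27), O3-C8 is 2.29 Å long (0.18).

Is this the top, then? Where does the transition state lie? The transition state comes at 29% of the stretch of the path in which the bonds change. How high is that saddle point? The calculation gives a barrier that comes to 16.7 kcal/mol above the complex of the two partners, in electronic energy at B3LYP-D3(BJ)/def2-SVP in the gas phase. Beside it stands a barrier that comes to 18.5 kcal/mol above the complex of the two partners, in electronic energy at ωB97M-V/def2-TZVP//B3LYP-D3(BJ)/def2-SVP in the gas phase. How far have the bond changes come at that transition state? Judged by how far the bond changes have come at the transition state, 22% on average (under 40% early, over 60% late), the transition state is early; the per cent of the stretch says where it lies on the way, which is another measure.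

Two new bonds, one path: do C1-N9 and O3-C8 change together, or one after the other? Along the path O3-C8 lags behind C1-N9. A claim like that wants its figures: at what point of the stretch does each of the two reach the middle of its change? C1-N9 reaches half of its change at 45% of the stretch of the path in which the bonds change, and O3-C8 reaches half of its change at 66% of that stretch. Along the path the bonds change in one stage.

Back to C1-N9 and O3-C8, on the way down: how long are they now, and what bond orders do they carry? 77% into the stretch of the path in which the bonds change, the electronic energy at B3LYP-D3(BJ)/def2-SVP in the gas phase stands at 15.4 kcal/mol below the complex of the two partners; C1-N9 is 1.43 Å long (bond order 1.08), O3-C8 is 1.80 Å long (0.70).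

The point at 77% of that stretch is not the path's end: its energy stands 28.6 kcal/mol above the minimum at the product end of the path. For the whole path the calculation finds a reaction energy of -44.0 kcal/mol between the minima at the two ends of the path, in electronic energy at B3LYP-D3(BJ)/def2-SVP in the gas phase.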